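This case begins with what could be seen beforehand. The forecaster had the structures, the bonds that change, the level and the medium; it had no number of the calculation. The step as drawn is `CC(=O)N(C)[C:10]1=[C:8](C#N)[C:7](=[O:9])[C:6](=[O:1])[O:2]1>>CC(=O)N(C)[C:10]([C:8](C#N)=[C:7]=[O:9])=[O:2].[C-:6]#[O+:1]`. As drawn, from left to right, this step is a loss of carbon monoxide from a furan-2,3-dione to an alpha-oxoketene. The five-membered ring runs through O2, C6, C7, C8 and C10. C6 carries O1 as a carbonyl oxygen and C7 carries O9 in the same way, so the two carbonyl carbons are neighbours. C8 bears the cyano group, and C10 bears a nitrogen with a methyl group and an acetyl group. Two bonds break, O2-C6 and C6-C7, and both end at C6, which leaves with O1 as carbon monoxide. What stays behind is an open chain: C7-C8 rises to a double bond, C8-C10 drops to a single bond and O2-C10 rises to a double bond, while in the departing carbon monoxide C6-O1 rises to a triple bond. The drawing leaves open how high the barrier stands, how long the two breaking bonds are at the transition state, and where that structure lies along the path.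

The forecaster reasoned that the nitrogen on C10 would act as a donor and that the cyano group on C8 would act as an acceptor. It reasoned that cleaving C6-C7 should let C7 take on ketene character with support from C8. The forecaster argued that breaking O2-C6 ahead of it would put a cation next to a carbonyl. The forecaster expected C6-C7 to be largely broken at the transition state and O2-C6 to be only moderately stretched. The forecaster judged that the weak bond between the adjacent carbonyl carbons and the stabilization of the emerging ketene would lower the barrier, and that extruding a stable small molecule from a conjugated ring would still exact a price. The forecaster concluded that the transition state would lie centrally on the path, with one bond largely broken and the other partly stretched.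

The setting, unless another is named: electronic energy, ωB97M-V/def2-TZVP//B3LYP-D3(BJ)/def2-SVP, the gas phase, with a barrier measured from the minimum at the reactant end of the path. Between the two ends of the path the calculation places a 9.7 kcal/mol reaction energy between the minima at the two ends of the path, in electronic energy at ωB97M-V/def2-TZVP//B3LYP-D3(BJ)/def2-SVP in the gas phase. The climb itself comes out as a barrier that comes to 24.3 kcal/mol above the minimum at the reactant end of the path, in electronic energy at ωB97M-V/def2-TZVP//B3LYP-D3(BJ)/def2-SVP in the gas phase. The blind forecast of 31.0 kcal/mol for the barrier in electronic energy above the minimum at the reactant end of the path at ωB97M-V/def2-TZVP//B3LYP-D3(BJ)/def2-SVP in the gas phase turned out 6.7 kcal/mol too high.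

Now the geometry at C6. The ring starts with an O2-C6 distance of 1.41 Å at the reactant end of the path. The optimised saddle point has an O2-C6 distance of 2.17 Å at the transition state. The forecast of 1.65 Å for O2-C6 turned out 0.52 Å too short. For the carbon-carbon bond, the path runs from a C6-C7 distance of 1.55 Å at the reactant end of the path to a C6-C7 distance of 2.10 Å at the transition state. The forecast of 2.05 Å for C6-C7 turned out 0.05 Å too short, which counts as a hit.

Bond orders and charges come next. The bond orders are of Wiberg's kind, in the IAO basis and the charges are IAO charges, at B3LYP-D3(BJ)/def2-SVP. The bond order of O2-C6 at the transition state, 0.18, is smaller than that of C6-C7, 0.33. The ring bonds that reorganise show a C7-C8 bond order of 1.38 at the transition state, a C8-C10 bond order of 1.06 and an O2-C10 bond order of 1.58. Outside the ring the calculation has a C6-O1 bond order of 2.44 and a C7-O9 bond order of 2.01. The ring oxygen pairs a charge of -0.32 e on O2 at the reactant end of the path with a charge of -0.44 e on O2 at the transition state. The departing carbon pairs a charge of 0.47 e on C6 at the reactant end of the path with a charge of 0.27 e on C6 at the transition state.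

How far have the two breaking bonds come? O2-C6 stands at 82% of its change in bond order, and C6-C7 stands at 62% of its change in bond order. The path has a single stage, with a synchronicity of 0.87 at the transition state. On average the two breaking bonds stand at 72% of their change in bond order at the transition state. The blind forecast that the transition state would be central does not hold: this is a late transition state.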